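The reaction as drawn is `C[C:6]#[N+:1][CH-:9][C:2](F)=[C:10](C)[CH3:5]>>C/[CH:6]=[N:1]/[CH:9]=[C:2](/F)[C:10](C)=[CH2:5]`. C6 carries a methyl group and is joined to N1, which bears the formal positive charge. C9, next to N1, bears the formal negative charge and one hydrogen. C2 carries the fluorine. C10 carries two methyl groups, and C5 is the carbon of one of them, with H5 among its hydrogens.

The step drawn here, read from left to right, is a [1,6] shift of hydrogen from a methyl group, cis to the dipole on the far carbon of the vinyl group, to the nitrile carbon of a C-vinyl nitrile ylide, giving a 2-azatriene.

As drawn, H5-C5 breaks and H5-C6 forms. In the same step, C5-C10 rises to a double bond, C2-C9 rises to a double bond, C10-C2 drops to a single bond and N1-C6 drops from a triple to a double bond.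

How high is the barrier to this change? One saddle point can be quoted in several kinds of energy, so which kind is meant, and from which minimum does the count begin?

Throughout, energies are given in electronic energy at ωB97M-V/def2-TZVP//B3LYP-D3(BJ)/def2-SVP in the gas phase and a barrier is counted from the reactant at its lowest located minimum, unless something else is named. On that convention, the step has a barrier of 15.8 kcal/mol at ωB97M-V/def2-TZVP//B3LYP-D3(BJ)/def2-SVP in the gas phase, in electronic energy, above the reactant at its lowest located minimum.

Zero-point energy is the first correction, and with it the step has a barrier of 13.6 kcal/mol at ωB97M-V/def2-TZVP//B3LYP-D3(BJ)/def2-SVP in the gas phase, in electronic energy with zero-point energy, above the reactant at its lowest located minimum. At B3LYP-D3(BJ)/def2-SVP in the gas phase, electronic energy with zero-point energy in place of electronic energy lowers the barrier, counted from the reactant at its lowest located minimum, by 2.2 kcal/mol.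

The enthalpy of activation is the enthalpy of the saddle point minus that of the reactant, which takes the electronic energy difference and includes the zero-point, thermal and pressure-volume terms.

Taken as enthalpy, the step shows a barrier of 12.7 kcal/mol at ωB97M-V/def2-TZVP//B3LYP-D3(BJ)/def2-SVP in the gas phase, in enthalpy, above the reactant at its lowest located minimum. At B3LYP-D3(BJ)/def2-SVP in the gas phase, enthalpy in place of electronic energy lowers the barrier, counted from the reactant at its lowest located minimum, by 3.1 kcal/mol.

Free energy is the next kind, and the harmonic treatment yields a barrier of 15.0 kcal/mol at ωB97M-V/def2-TZVP//B3LYP-D3(BJ)/def2-SVP in the gas phase, in free energy (harmonic, 1 atm), above the reactant at its lowest located minimum. At B3LYP-D3(BJ)/def2-SVP in the gas phase, free energy (harmonic, 1 atm) in place of electronic energy moves the barrier, counted from the reactant at its lowest located minimum, by 0.8 kcal/mol: the two values count as about the same.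

With the low modes treated after Grimme, the calculation arrives at a barrier of 14.7 kcal/mol at ωB97M-V/def2-TZVP//B3LYP-D3(BJ)/def2-SVP in the gas phase, in free energy (low modes after Grimme, 1 atm), above the reactant at its lowest located minimum. At B3LYP-D3(BJ)/def2-SVP in the gas phase, free energy (low modes after Grimme, 1 atm) in place of electronic energy lowers the barrier, counted from the reactant at its lowest located minimum, by 1.1 kcal/mol.

What of the standard state? Under the other standard state, the harmonic treatment yields a barrier of 15.0 kcal/mol at ωB97M-V/def2-TZVP//B3LYP-D3(BJ)/def2-SVP in the gas phase, in free energy (harmonic, 1 M), above the reactant at its lowest located minimum. The treatment after Grimme, under that same state, yields a barrier of 14.7 kcal/mol at ωB97M-V/def2-TZVP//B3LYP-D3(BJ)/def2-SVP in the gas phase, in free energy (low modes after Grimme, 1 M), above the reactant at its lowest located minimum.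

Every value so far starts from the reactant at its lowest located minimum. The minimum at the reactant end of the path is a starting point of its own. Counted from it, the saddle point stands at a barrier of 14.6 kcal/mol at ωB97M-V/def2-TZVP//B3LYP-D3(BJ)/def2-SVP in the gas phase, in electronic energy, above the minimum at the reactant end of the path.

Where does the step lead? The path ends with a -22.4 kcal/mol reaction energy at ωB97M-V/def2-TZVP//B3LYP-D3(BJ)/def2-SVP in the gas phase, in electronic energy, between the minima at the two ends of the path. The calculation also gives a -16.6 kcal/mol reaction energy at B3LYP-D3(BJ)/def2-SVP in the gas phase, in electronic energy, between the minima at the two ends of the path.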